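`CC(C)(C)O[C:7]1=[C:5](C)[O:9][C:10](=[O:3])[C:8]1=[O:1]`

A tert-butoxy group sits on C7 and a methyl group on C5, and these two carbons stand next to the atoms that come apart in this reaction: `CC(C)(C)O[C:7]1=[C:5](C)[O:9][C:10](=[O:3])[C:8]1=[O:1]>>CC(C)(C)O[C:7]([C:5](C)=[O:9])=[C:8]=[O:1].[C-:10]#[O+:3]`. The step drawn here, read from left to right, is a loss of carbon monoxide from a furan-2,3-dione to an alpha-oxoketene. The reactant, `C[C:5]1=[C:7](OC(C)(C)C)[C:8](=[O:1])[C:10](=[O:3])[O:9]1`, is a five-membered ring of four carbons and one oxygen. Starting from the ring oxygen, O9 is joined to C10, which carries the carbonyl oxygen O3; C10 is joined to C8, which carries the carbonyl oxygen O1; C8 is joined to C7; C7 is double-bonded to C5; and C5 links back to O9. Two bonds break, O9-C10 and C10-C8, and both of them are bonds to C10. No pair of atoms that was apart in the reactant is bonded in the products. One product is carbon monoxide, `[C-:10]#[O+:3]`, made up of C10 and O3, drawn with a triple bond, a negative charge on C10 and a positive charge on O3. The other product, `C[C:5](=[O:9])[C:7](=[C:8]=[O:1])OC(C)(C)C`, is open-chain: C7 bears an acetyl group, with C5 and O9 as its carbonyl, and a ketene unit made up of C8 and O1. O9-C5 rises to a double bond, C7-C5 drops to a single bond, and C8-C7 rises to a double bond. Both levels are run on one set of geometries, from B3LYP-D3(BJ)/def2-SVP; reaction energies are differences between the separate, relaxed molecules of the two sides; the comparison is of electronic energies in the gas phase. For this step the calculation gives a reaction energy of 26.1 kcal/mol at B3LYP/def2-SVP and of 28.7 kcal/mol at B3LYP-D3(BJ)/def2-SVP; that is a shift of +2.6 kcal/mol. For this class (350 counted steps), the shift has its median at +3.0 kcal/mol; +2.6 kcal/mol to +3.2 kcal/mol holds eight of ten; this step, one of those counted, lies at the lower end of that span. Given a further step of the class, its reaction energy at B3LYP/def2-SVP plus 3.0 kcal/mol stands for the one at B3LYP-D3(BJ)/def2-SVP, allowing 0.4 kcal/mol (how far that span reaches from its median); the margin is on the shift between the two levels alone, not on how accurate either level is. For this step the rule yields 26.1 kcal/mol plus 3.0 kcal/mol, that is 29.1 kcal/mol; the value computed at B3LYP-D3(BJ)/def2-SVP is 28.7 kcal/mol, a gap of 0.4 kcal/mol, inside the margin. With the geometries unchanged, a better level, ωB97M-V/def2-TZVP, gives this step a reaction energy of +20.3 kcal/mol.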